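I start with what the two paths share. Both begin from the same two molecules: the azide `Fc1c(F)c(F)c([N:3]=[N+:5]=[N-:4])c(F)c1F` and the nitroalkene `C[C:8](C)=[CH:7][N+](=O)[O-]`. N3 carries the pentafluorophenyl ring. N5 is the central nitrogen and N4 the terminal one. C7 carries the nitro group and a hydrogen. C8 carries two methyl groups. A double bond joins C7 and C8. Both paths close a five-membered ring from N3, N5, N4, C7 and C8. On both, N3-N5 drops to a single bond and C7-C8 drops to a single bond.

The fork lies in the pairing of the ends. One way is drawn like this: `Fc1c(F)c(F)c([N:3]=[N+:5]=[N-:4])c(F)c1F.C[C:8](C)=[CH:7][N+](=O)[O-]>>C[C:8]1(C)[N:3](c2c(F)c(F)c(F)c(F)c2F)[N:5]=[N:4][C@H:7]1[N+](=O)[O-]`. Here N3-C8 forms and N4-C7 forms. The nitro-bearing carbon ends up at the terminal nitrogen. I call this the terminal-nitrogen path. The other way is drawn like this: `Fc1c(F)c(F)c([N:3]=[N+:5]=[N-:4])c(F)c1F.C[C:8](C)=[CH:7][N+](=O)[O-]>>C[C:8]1(C)[N:4]=[N:5][N:3](c2c(F)c(F)c(F)c(F)c2F)[C@H:7]1[N+](=O)[O-]`. Here N3-C7 forms and N4-C8 forms. The nitro-bearing carbon ends up at the substituted nitrogen. I call this the substituted-nitrogen path.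

I write down what is open. How far has each pair of new bonds come at its transition state? Which pairing has the lower barrier? Are the two new bonds in balance on each path? How does the charge sit on the four reacting ends?

I need a yardstick for bonds and charges. The bond orders are of Wiberg's kind, in the IAO basis and the charges are IAO charges, at B3LYP-D3(BJ)/def2-SVP.

I walk the terminal-nitrogen path now. The reacting atoms form a ring of five atoms at its transition state. The two forming bonds have made 36% of their change in bond order on average at the transition state of the nitro-bearing carbon at terminal nitrogen path. Now the substituted-nitrogen path, with a ring of the same size. The two forming bonds have made 39% of their change in bond order on average at the transition state of the nitro-bearing carbon at substituted nitrogen path. Where do these two saddle points sit along their paths? The transition state is early in both paths.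

Now the heights of the two barriers. The setting, unless another is named: electronic energy, ωB97M-V/def2-TZVP//B3LYP-D3(BJ)/def2-SVP, the gas phase, with a barrier measured from the separated molecules. Setting the paths side by side, from the nitro-bearing carbon at substituted nitrogen path to the nitro-bearing carbon at terminal nitrogen path the barrier in electronic energy above the separated molecules at ωB97M-V/def2-TZVP//B3LYP-D3(BJ)/def2-SVP in the gas phase goes down by 1.6 kcal/mol, from 18.4 kcal/mol to 16.8 kcal/mol. I commit to this: the nitro-bearing carbon at terminal nitrogen path is favoured over the nitro-bearing carbon at substituted nitrogen path, of the paths computed.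

Next I ask what sets the two saddle points apart. Are the new bonds in balance? The synchronicity at the transition state of the nitro-bearing carbon at terminal nitrogen path, 0.98, is larger than that at the transition state of the nitro-bearing carbon at substituted nitrogen path, 0.81. I stay with the terminal-nitrogen path for a moment: at the transition state of the nitro-bearing carbon at terminal nitrogen path, N4-C7 and N3-C8 are about equally far along.

Now the charges, one atom at a time. I take N3, the nitrogen that bears the ring. The charge on N3 at the transition state of the nitro-bearing carbon at substituted nitrogen path, -0.16 e, is more positive than that at the transition state of the nitro-bearing carbon at terminal nitrogen path, -0.19 e. Then N4, the terminal nitrogen. The charge on N4 at the transition state of the nitro-bearing carbon at terminal nitrogen path, -0.11 e, is more positive than that at the transition state of the nitro-bearing carbon at substituted nitrogen path, -0.14 e. I move on to the two carbons. The terminal-nitrogen path shows -0.12 e on C7 at the transition state of the nitro-bearing carbon at terminal nitrogen path and 0.10 e on C8. The substituted-nitrogen path shows -0.09 e on C7 at the transition state of the nitro-bearing carbon at substituted nitrogen path and 0.07 e on C8.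

What about the two rings at the end of the paths? The reaction energy in electronic energy between the separate, relaxed molecules of the two sides at ωB97M-V/def2-TZVP//B3LYP-D3(BJ)/def2-SVP in the gas phase on the nitro-bearing carbon at terminal nitrogen path, -28.3 kcal/mol, is higher than that on the nitro-bearing carbon at substituted nitrogen path, -33.7 kcal/mol.

I take one last look at the two barriers. The barrier in electronic energy above the separated molecules at B3LYP-D3(BJ)/def2-SVP in the gas phase on the nitro-bearing carbon at substituted nitrogen path, 12.2 kcal/mol, and that on the nitro-bearing carbon at terminal nitrogen path, 11.6 kcal/mol, are about the same.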